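Notes to self on one azide, one alkyne, two ways to join them. Start with what is drawn. The azide `Clc1cccc([N:4]=[N+:3]=[N-:5])c1` carries the chlorophenyl ring on N4, N3 is the middle nitrogen and N5 is the terminal one. The alkyne `COC(=O)C[C:8]#[CH:2]` has a plain hydrogen on C2, while C8 bears the methylene arm that ends in the methyl ester. Each drawn product has a five-membered ring of three nitrogens and two carbons.

The fork is a matter of orientation, with the same two molecules going in. The substituted carbon at substituted nitrogen path is `Clc1cccc([N:4]=[N+:3]=[N-:5])c1.COC(=O)C[C:8]#[CH:2]>>COC(=O)C[c:8]1[n:4](-c2cccc(Cl)c2)[n:3][n:5][cH:2]1`: N4-C8 forms and N5-C2 forms, giving `COC(=O)C[c:8]1[cH:2][n:5][n:3][n:4]1-c1cccc(Cl)c1`. The substituted carbon at terminal nitrogen path pairs the atoms the other way: N4-C2 forms and N5-C8 forms, giving `COC(=O)Cc1cn(-c2cccc(Cl)c2)nn1`.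

What would one guess from the drawings alone? The forecaster reasoned that the methylene would insulate the ester from the triple bond. It also reasoned that the chlorine would do little to tell the orientations apart, since the aryl group would stay on N4 in both. The forecaster judged that the difference would come mainly from what lies beside the aryl ring. With C8 next to N4, the ester arm would lie alongside the chlorophenyl ring, and that ring would have to twist out of conjugation. With C8 next to N5, only a hydrogen would sit beside the aryl ring, and the ring could stay coplanar with the ester arm pointing into open space. The forecaster expected that the substituted carbon at terminal nitrogen path would have the lower barrier, and that the flexible arm would keep the gap limited.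

Energies are given in electronic energy at ωB97M-V/def2-TZVP//B3LYP-D3(BJ)/def2-SVP in the gas phase and a barrier is counted from the separated molecules, unless something else is named. On the ordering of the two barriers, the blind forecast that the substituted carbon at terminal nitrogen path would have the lower barrier does not hold: the barrier in electronic energy above the separated molecules at ωB97M-V/def2-TZVP//B3LYP-D3(BJ)/def2-SVP in the gas phase on the substituted carbon at terminal nitrogen path, 20.0 kcal/mol, is higher than that on the substituted carbon at substituted nitrogen path, 16.5 kcal/mol. The blind forecast of 1.3 kcal/mol for the gap by which the substituted carbon at terminal nitrogen path would lie below the other, both barriers taken in electronic energy above the separated molecules at ωB97M-V/def2-TZVP//B3LYP-D3(BJ)/def2-SVP in the gas phase, came out 4.8 kcal/mol too large.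

Now the saddle points, one pair of forming bonds at a time. By bond order is meant the Wiberg bond order in the IAO basis, at B3LYP-D3(BJ)/def2-SVP. For the pair N4-C8 and N5-C2, N4-C8 at the transition state of the substituted carbon at substituted nitrogen path, 2.27 Å, is longer than N5-C2, 2.08 Å, and on average the two forming bonds stand at 23% of their change in bond order at the transition state of the substituted carbon at substituted nitrogen path. For the pair N4-C2 and N5-C8, N4-C2 at the transition state of the substituted carbon at terminal nitrogen path, 2.21 Å, is longer than N5-C8, 2.16 Å, and on average the two forming bonds stand at 22% of their change in bond order at the transition state of the substituted carbon at terminal nitrogen path. At the transition state of the substituted carbon at terminal nitrogen path, N5-C8 and N4-C2 are about equally far along. The transition state is early in both paths.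

Next, the two barriers side by side: the barrier in electronic energy above the separated molecules at ωB97M-V/def2-TZVP//B3LYP-D3(BJ)/def2-SVP in the gas phase of the substituted carbon at terminal nitrogen path lies 3.5 kcal/mol above that of the substituted carbon at substituted nitrogen path. The substituted carbon at substituted nitrogen path is favoured over the substituted carbon at terminal nitrogen path, of the paths computed.

What separates the two saddle points? Start with progress: the mean share of their change in bond order that the two forming bonds have made at the transition state of the substituted carbon at substituted nitrogen path, 23%, and that at the transition state of the substituted carbon at terminal nitrogen path, 22%, are about the same. The balance between the two forming bonds is a separate question, and here the synchronicity at the transition state of the substituted carbon at substituted nitrogen path, 0.87, is smaller than that at the transition state of the substituted carbon at terminal nitrogen path, 0.97. Then the product side, for completeness: the reaction energy in electronic energy between the separate, relaxed molecules of the two sides at ωB97M-V/def2-TZVP//B3LYP-D3(BJ)/def2-SVP in the gas phase on the substituted carbon at terminal nitrogen path, -74.5 kcal/mol, is lower than that on the substituted carbon at substituted nitrogen path, -73.1 kcal/mol. One more check, with the functional used for the geometries: the barrier in electronic energy above the separated molecules at B3LYP-D3(BJ)/def2-SVP in the gas phase on the substituted carbon at terminal nitrogen path, 14.2 kcal/mol, is higher than that on the substituted carbon at substituted nitrogen path, 9.3 kcal/mol.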